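`C=[CH:4][OH:7].CC(O)[C:12](N)=[O:11]>>C=[CH:4][O:11][C:12](N)(C(C)O)[OH:7]` is the first reaction, and `N[CH:2]=[O:8].N#C[C:10]1([CH3:6])C[CH2:5]1>>N#C[C:10](C[CH2:5][CH:2](N)[OH:8])=[CH2:6]` is the second reaction. Read them the way any scheme is read, by following the atoms from the left side to the right.

Start with the first reaction: vinyl alcohol goes in with lactamide. Vinyl alcohol is a two-carbon alkene, a methylene end double-bonded to C4, and on C4 sits a hydroxyl group whose oxygen is O7. Lactamide is a primary amide. Its carbonyl carbon C12 carries the carbonyl oxygen O11 and the amide nitrogen, and its third neighbour is a carbon with a methyl group and a hydroxyl group on it. That side chain stands untouched from left to right, and so does the amide nitrogen.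

Where do the oxygens end up? O7 leaves C4 and lands on C12: C12-O7 forms and C4-O7 breaks. O11 goes the other way and lands on C4: O11-C4 forms, and C12-O11 drops to a single bond. Two bonds form, one breaks, and the carbonyl group is gone. All of these bonds run among the same atoms: at the saddle point the reacting atoms C4, O7, C12 and O11 make a ring of four atoms.

In the product C4 still carries its double bond to the methylene end, now with O11 on it in place of O7. The vinyl group has moved from one oxygen to the other. C12 is now a carbon with four single bonds: to O11, to O7, to the amide nitrogen and to the side chain. O7 keeps its hydrogen through the change. The hydrogens of this drawing sit on the methylene end, on C4, on O7, on the amide nitrogen and on the side chain, and each one ends on the atom where it began.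

All barriers here stand at ωB97M-V/def2-TZVP on geometries from B3LYP-D3(BJ)/def2-SVP in the gas phase; each barrier is counted from the separated molecules. A frequency calculation at B3LYP-D3(BJ)/def2-SVP gives the zero-point and thermal terms; the temperature is 298.15 K. The barrier of the first reaction, kind by kind, in kcal/mol: 67.4 (electronic energy), 67.8 (with zero-point energy), 66.9 (enthalpy), 80.8 (free energy, harmonic, 1 atm), 78.9 (free energy, low modes after Grimme, 1 M).

The second reaction starts from formamide and a substituted cyclopropane. Formamide is an amide with one hydrogen on its carbonyl carbon: C2 is double-bonded to O8 and bonded to the amide nitrogen. The other partner has a ring of three carbon atoms, C10, C5 and an unlabelled methylene. C10 carries a cyano group and a methyl group, whose carbon is C6, and H6 is one of the hydrogens of that methyl group.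

Here the changes reach further round the drawing. C5-C10 breaks, and the ring opens. C2-C5 forms, which joins the formamide carbon to the open ring end. C6-H6 breaks, H6 goes over to the formamide oxygen, and O8-H6 forms. C10-C6 rises to a double bond, and C2-O8 drops to a single bond. Two bonds form and two break, and at the saddle point the reacting atoms C2, O8, H6, C6, C10 and C5 make a ring of six atoms.

What comes out is an open chain. C10 carries the cyano group and a double bond to the methylene end C6. From C10 a two-carbon link, the unlabelled methylene and then C5, runs to C2. C2 ends with the amide nitrogen, its own hydrogen and a hydroxyl group made of O8 and the former H6. The cyano group comes through unchanged.

The barrier of the second reaction, kind by kind, in kcal/mol: 72.4 (electronic energy), 70.2 (with zero-point energy), 69.5 (enthalpy), 82.4 (free energy, harmonic, 1 atm), 80.8 (free energy, low modes after Grimme, 1 M). At 298.15 K a move of the standard state from 1 atm to 1 M takes 1.9 kcal/mol (RT ln 24.46) off both free-energy barriers: two molecules become one saddle point in each reaction. Apart from the standard state, the last step moves the first reaction's barrier by 0.0 and the second's by +0.3 kcal/mol: the low modes' treatment after Grimme.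

Back to the drawings. Both reactions take an amide carbonyl group and turn its carbon into one with four single bonds, the amide nitrogen still among them. Both products carry a carbon-carbon double bond at a methylene end; the first reaction brings it in from the start, and the second reaction makes it. The bonds that form and break in the first reaction all run between carbon and oxygen, while the second reaction also makes and breaks bonds between carbons and moves a hydrogen from carbon to oxygen. A ring opens in the second reaction, and the first reaction has a ring in neither of its starting drawings. The side groups are unlike as well: a methyl and a hydroxyl group next to the amide in the first reaction, a cyano group on the ring in the second.

Side by side, one or more of the bonds that form or break in the second reaction end at a hydrogen atom, in the first reaction none does; both start from two molecules and end as one; the two are paired because their electronic barriers lie within 5.0 kcal/mol, their heavy atoms within three, they share no molecule and are not of one class.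

In electronic energy the second reaction's barrier is the higher by 5.0 kcal/mol, in free energy (low modes after Grimme, 1 M) by 1.9 kcal/mol: the gap has shrunk by 3.1 kcal/mol. Step by step, the first reaction's barrier less the second's changes by +2.6 with zero-point energy, by -0.2 on the way to enthalpy, by +1.0 on the way to free energy and by -0.3 kcal/mol in the last step; a plus raises the first reaction's barrier against the second's. Of the four steps zero-point energy moves the gap most; among pairs of this kind (a hydrogen at the changing bonds in one reaction alone; both from two molecules to one) chosen as this one is, computed alike, in which one step leads at all, it is that step in 57 of every 100. With zero-point energy the second reaction's barrier changes by -2.2 and the first reaction's by +0.4 kcal/mol: the lower step is the second reaction's.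

In the cyclopropane, the bond C6-H6 that breaks belongs to the methyl group on C10, the ring carbon that carries the cyano group.

Before anything changes the first reaction has eleven bonds to hydrogen as drawn, the second ten. Above 2,500 cm-1 the first reaction has eleven modes in the two separate molecules and eleven at the saddle point, the second ten and nine; in both the first count equals the number of bonds to hydrogen atoms; in the second reaction one bond to hydrogen breaks, C6-H6, and one such mode is missing at the saddle point; in the first reaction none breaks and none is missing. The first reaction's zero-point step has 0.0 from the modes above 2,500 cm-1 and +0.4 kcal/mol from all other modes together, the second's -4.3 and +2.1 kcal/mol: the part of the modes above 2,500 cm-1 is the lower in the second reaction. In this pair, as in 67 of 100 of its kind, the lower zero-point step is that of the reaction with a hydrogen among the atoms whose bonds form or break; here every pair of the kind is counted, whichever step leads, and only the two zero-point steps are compared. In the second reaction one stretch of a bond to hydrogen, a mode above 2,500 cm-1, is there in the two separate molecules and not at the saddle point: that of the bond that breaks; its zero-point energy comes off the barrier; of the gap of 4.3 kcal/mol that the modes above 2,500 cm-1 put between the two zero-point steps, all other modes together close 1.7 kcal/mol again.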